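You have three bonds to settle in `CCOC[C:4]#[CH:6].C[S:7][OH:8]>>CCOC[C:4](=[CH2:6])[S@@:7](C)=[O:8]`: C6-H8 and C4-S7 have to be made, and O8-H8 has to be broken. As drawn, from left to right, this step is a syn addition of a sulfenic acid to an alkyne over five centres, giving the vinyl sulfoxide. What are you starting from? `[CH:6]#[C:4]COCC` is an ether whose oxygen carries an ethyl group and a methylene, and that methylene is bonded to C4 of a terminal alkyne, with one hydrogen on C6. `C[S:7][OH:8]` is a sulfenic acid: S7 bears a methyl group and O8, and O8 bears H8. Where does H8 go? It passes from O8 to C6, and S7 attaches to C4. What is new in `[CH2:6]=[C:4](COCC)[S@@:7](C)=[O:8]`? C6 is now a methylene end with two hydrogens, C4 bears S7, and C6-C4 is a double bond; O8, its hydrogen gone, is the sulfoxide oxygen, now doubly bonded to S7. Both barriers are electronic energies in the gas phase, counted from the separated molecules, on geometries from B3LYP-D3(BJ)/def2-SVP. This step's barrier reads 14.3 kcal/mol at B3LYP/def2-SVP and 7.5 kcal/mol at B3LYP-D3(BJ)/def2-SVP, a move by -6.8 kcal/mol. In its class the 338 steps computed alike have a median move of -6.4 kcal/mol; eight of ten are found in the span from -9.1 kcal/mol to -5.1 kcal/mol: this step lies inside that span. For a next step of this class computed alike, add the class's median to its barrier at B3LYP/def2-SVP and allow 2.7 kcal/mol either way for the barrier at B3LYP-D3(BJ)/def2-SVP: the sum lay that near in eight of ten or more of the steps counted. This step's own barriers, 14.3 kcal/mol at B3LYP/def2-SVP and 7.5 kcal/mol at B3LYP-D3(BJ)/def2-SVP, differ by 6.8 kcal/mol; the median puts the sum at 7.9 kcal/mol, a distance of 0.4 kcal/mol: within the allowance. This step is itself among the 338 steps counted.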